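`C/[CH:2]=[O+:3]/[O-:1].N=[CH2:6]`

The bonds of this reaction change within a ring of five atoms: O1, O3, C2, C6 and H6. Three of them belong to the carbonyl oxide `C/[CH:2]=[O+:3]/[O-:1]`, in which the terminal O1 bears the formal negative charge, the central O3 the positive one, and C2 carries a methyl group and a hydrogen. The other two belong to the imine `N=[CH2:6]`, whose carbon C6 is drawn with a double bond to nitrogen and holds H6. The product `[H]/N=[CH:6]\[CH:2](C)[O:3][OH:1]` shows what has to happen. O1-H6 forms, which turns the terminal oxygen into the end of a hydroperoxide group. C2-C6 forms, which joins the two carbon skeletons. C6-H6 breaks, which sets the hydrogen free for its new place. C2-O3 drops to a single bond. The double bond between carbon and nitrogen stands in the product as it stood in the imine, and the bond between the two oxygen atoms is drawn single on both sides. Reading round the ring, H6 passes from C6 to O1 while C6 takes up a bond to C2.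

The drawn structures leave several things open. Does the path run through one stage or through several? Where on it does the transition state lie? How far have the three bonds come at that place? How high is the barrier?

On the shape of the path, the calculation finds that the path runs in one stage. Two conventions are needed for following it. As for the energies, energies are given in electronic energy at B3LYP-D3(BJ)/def2-SVP in the gas phase, unless something else is named, and a barrier is counted from the complex of the two partners. As for the bonds, the bond orders are of Wiberg's kind, in the IAO basis.

The place to begin is the reactant end of the stretch, with the two contacts across the ring, from O1 to H6 and from C2 to C6, and the bond that still holds the hydrogen. The calculation gives the following state of the ring: 1% into the stretch of the path in which the bonds change, the electronic energy at B3LYP-D3(BJ)/def2-SVP in the gas phase stands at 7.4 kcal/mol above the complex of the two partners; O1-H6 is 2.00 Å long (bond order 0.05), C2-C6 is 2.61 Å long (0.05), C6-H6 is 1.11 Å long (0.89).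

The next thing to look at is the hydrogen between its two neighbours, and the distance between the two carbon atoms, at the top of the profile. In the calculation, the transition state comes at 50% of the stretch of the path in which the bonds change. There, 50% into the stretch of the path in which the bonds change, the electronic energy at B3LYP-D3(BJ)/def2-SVP in the gas phase stands at 20.7 kcal/mol above the complex of the two partners; O1-H6 is 1.38 Å long (bond order 0.33), C2-C6 is 2.14 Å long (0.36), C6-H6 is 1.27 Å long (0.57).

Which of the three bonds has come furthest at this place? According to the calculation, O1-H6, C2-C6 and C6-H6 are about equally far along at the transition state. Measured against the whole change of these bonds, judged by how far the bond changes have come, the transition state is early.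

The height of the climb remains. For the path itself the calculation gives a barrier of 20.7 kcal/mol in electronic energy above the complex of the two partners at B3LYP-D3(BJ)/def2-SVP in the gas phase. On the same geometries, the second level gives a barrier of 23.6 kcal/mol in electronic energy above the complex of the two partners at ωB97M-V/def2-TZVP//B3LYP-D3(BJ)/def2-SVP in the gas phase.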